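`O=[C:2]=[CH:5]F.C1C[CH:4]=[CH:9]O1`

Fluorine sits directly on C5 of the ketene `O=[C:2]=[CH:5]F`, and C5 also bears one hydrogen. Its neighbour C2 carries the oxygen, with a double bond to that oxygen and a double bond to C5. The partner `C1C[CH:4]=[CH:9]O1` is a five-membered ring holding one oxygen and one carbon-carbon double bond, C9-C4. The ring oxygen sits directly on C9, a ring methylene group sits directly on C4, and each of these two alkene carbons bears one hydrogen. The whole change as drawn is `O=[C:2]=[CH:5]F.C1C[CH:4]=[CH:9]O1>>O=[C:2]1[C@H:5](F)[C@H:4]2CCO[C@@H:9]12`. As drawn, from left to right, this step is a [2+2] cycloaddition of a ketene with an alkene to a cyclobutanone.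

Two bonds form, and each joins a ketene carbon to an alkene carbon. C5-C4 is one new bond: it links the carbon bearing fluorine to the ring carbon bearing the methylene group. C2-C9 is the other new bond: it links the carbon bearing the ketene oxygen to the ring carbon bearing the ring oxygen. C5-C2 drops to a single bond, and C9-C4 drops to a single bond. The double bond from C2 to its oxygen stays in place, and no bond breaks outright.

The product `O=[C:2]1[C@H:5](F)[C@H:4]2CCO[C@@H:9]12` has a new four-membered ring of C2, C5, C4 and C9, which shares the C9-C4 bond with the original five-membered ring. C2 is now a ketone carbon, C5 bears fluorine and hydrogen, C4 bears hydrogen and the methylene group, and C9 bears hydrogen and the ring oxygen. The drawing defines stereocentres at C5, C4 and C9.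

In this class two molecules meet at the saddle point; level, geometries and harmonic frequencies: B3LYP-D3(BJ)/def2-SVP, gas phase; both barriers count from the separated molecules. The energy that vibrations keep at absolute zero, the zero-point energy, differs between starting point and saddle point: that difference is added. The barrier goes from 10.8 kcal/mol in electronic energy to 12.3 kcal/mol with zero-point energy: by +1.5 kcal/mol. In the 86 reactions counted for this class the median correction is +1.4 kcal/mol, four in five from +0.9 kcal/mol to +1.9 kcal/mol. What to try on a further reaction of the class: add 1.4 kcal/mol, allow a margin of 0.5 kcal/mol; at least four cases in five stayed inside that. Here: 12.2 kcal/mol by the sum, 12.3 kcal/mol by the calculation: 0.1 kcal/mol apart, inside the margin.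

How often such an estimate holds was counted on some computed cases of the class; for further cases it may hold less often.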